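`C[C:3](=[O:1])/[CH:6]=[C:2](/C(F)(F)F)[CH3:9]>>C/[C:3]([OH:1])=[CH:6]/[C:2](C(F)(F)F)=[CH2:9]`

`CO/[C:2]([CH3:9])=[CH:6]/[C:3](C)=[O:1]>>CO[C:2](=[CH2:9])/[CH:6]=[C:3](/C)[OH:1]`

As drawn, from left to right, either reaction is a [1,5] sigmatropic shift of hydrogen from a methyl group, cis to the carbonyl group, to the oxygen of an enone or enal, giving a dienol.

Both reactions run on the same chain of atoms: O1, C3, C6, C2 and C9, with H9 on C9. In the trifluoromethyl member and in the methoxy member alike, the reactant is an enone: a ketone whose carbonyl carbon C3 bears a methyl group and is joined to C6, with C6 doubly bonded to C2, and C2 bears the methyl group C9. In both, the H9-O1 bond forms and the H9-C9 bond breaks. Along the chain, C9-C2 rises to a double bond, C2-C6 drops to a single bond, C6-C3 rises to a double bond, and C3-O1 drops to a single bond. One group differs. The trifluoromethyl member carries a trifluoromethyl group on C2, bonded through its carbon; the methoxy member carries a methoxy group on C2, bonded through its oxygen. C2 is thus a reacting atom, bonded to C6 and to C9, the carbon that parts with H9. Each product is a dienol: O1 bears the former H9 as a hydroxyl group on C3, C3 is doubly bonded to C6, and C2 keeps its group while doubly bonded to the methylene end C9.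

For either member a barrier is the height above the reactant at its lowest located minimum; the energies in both media rest on the geometries optimised in the gas phase; the numbers compared are electronic energies at B3LYP-D3(BJ)/def2-SVP; no lower barrier is named where the two lie within 1.0 kcal/mol.

In the gas phase one finds a barrier of 29.3 kcal/mol for the trifluoromethyl member and of 27.3 kcal/mol for the methoxy member; between the two lies a gap of 2.0 kcal/mol, the methoxy member being the lower.

The trifluoromethyl member comes to a barrier of 29.7 kcal/mol in a conductor-like polarizable continuum model of toluene, the methoxy member to one of 27.9 kcal/mol; the gap is 1.8 kcal/mol, and the lower barrier is the methoxy member's.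

Going from the gas phase to the conductor-like model of toluene, the barrier of the trifluoromethyl member moves by +0.4 kcal/mol, that of the methoxy member by +0.6 kcal/mol; the methoxy member's barrier less the trifluoromethyl member's makes a gap of -2.0 kcal/mol before the change and of -1.8 kcal/mol after, a move of 0.2 kcal/mol.

For the 93 pairs counted in this class, which 86 reactions make up, a single barrier moves by a median of 0.6 kcal/mol, the gap of a pair by a median of 0.1 kcal/mol, signs left aside; eight of ten gaps stay within 0.2 kcal/mol; where the gap is called in the gas phase, in 36 pairs, the order holds in the conductor-like model of toluene in 32, turns in none and is too close to call in 4; the count takes in this pair too.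

Turning to a further pair of the class, the estimate of the gap in the conductor-like model of toluene is the gap in the gas phase, to within 0.2 kcal/mol in eight cases of ten; against a gap's 0.1 kcal/mol, a barrier's own median move is 0.6 kcal/mol: twice as much or more; these numbers are on the change of medium alone, not on how true the continuum model is.

This pair's own move of the gap, 0.2 kcal/mol, lies within the 0.2 kcal/mol that covers eight cases of ten; the pair's order holds: the methoxy member has the lower barrier in the gas phase and in the conductor-like model of toluene.

How often such an estimate holds was counted on some computed cases of the class; for further cases it may hold less often.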